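`C=C[CH:3]=[C:7]=O.CCO[CH:2]=[CH2:1]`

Start with the bonds. C3-C1 forms and C7-C2 forms. C3-C7, a double bond in `C=C[CH:3]=[C:7]=O`, drops to a single bond. C2-C1, the double bond of `CCO[CH:2]=[CH2:1]`, drops to a single bond as well.

I check the atoms. C3 carries the vinyl group. C7 carries the oxygen and keeps it as the carbonyl group of the product. C2 carries the ethoxy group. C1 is the methylene end. I join C3 to C1 and C7 to C2, so a ring of four carbons closes in `C=C[C@@H:3]1[C:7](=O)[C@@H:2](OCC)[CH2:1]1`. The ethoxy carbon now stands next to the carbonyl carbon. The vinyl carbon stands on the other side of it. The vinyl group itself is left as it was.

That is the step as drawn. Now I need energies, and I need a convention for them. Here it is: barriers are counted from the separated molecules; unless something else is named they are given in electronic energy, in the gas phase, at B3LYP-D3(BJ)/def2-SVP. The saddle point and the minima on both sides were optimised at B3LYP-D3(BJ)/def2-SVP. Every other level is a single point on those structures.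

How high is the barrier at the geometry's own level? How is the reaction energy there? For this saddle point the calculation gives a 21.1 kcal/mol barrier in electronic energy above the separated molecules at B3LYP-D3(BJ)/def2-SVP in the gas phase. The ring closure comes with a -17.8 kcal/mol reaction energy in electronic energy between the separate, relaxed molecules of the two sides at B3LYP-D3(BJ)/def2-SVP in the gas phase.

Next question. What does the dispersion term do to the climb? I take the same name with the term left out, and I find a 28.0 kcal/mol barrier in electronic energy above the separated molecules at B3LYP/def2-SVP//B3LYP-D3(BJ)/def2-SVP in the gas phase. Put as a shift, at B3LYP-D3(BJ)/def2-SVP, in electronic energy, the D3(BJ) dispersion term lowers the barrier, counted from the separated molecules, by 6.9 kcal/mol. The computed result for the two sides is a -12.3 kcal/mol reaction energy in electronic energy between the separate, relaxed molecules of the two sides at B3LYP/def2-SVP//B3LYP-D3(BJ)/def2-SVP in the gas phase.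

Now the other level, with the dispersion term kept. What does it make of the same structures? The single points yield an 18.0 kcal/mol barrier in electronic energy above the separated molecules at PBE0-D3(BJ)/def2-SVP//B3LYP-D3(BJ)/def2-SVP in the gas phase. For the product side I get a -26.0 kcal/mol reaction energy in electronic energy between the separate, relaxed molecules of the two sides at PBE0-D3(BJ)/def2-SVP//B3LYP-D3(BJ)/def2-SVP in the gas phase. How does that barrier stand against the geometry's own level? As computed, in electronic energy in the gas phase, the change from B3LYP-D3(BJ)/def2-SVP to PBE0-D3(BJ)/def2-SVP//B3LYP-D3(BJ)/def2-SVP lowers the barrier, counted from the separated molecules, by 3.1 kcal/mol.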